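Three rings in a chain make up `N1(C(Nc2cc(C(C)(C)C)on2)=O)CC[CH2:5][N:1]([CH2:2]C1)[C:4]([C@H:3]1OCCC1)=[O:6]`, compound P: a five-membered aromatic ring with adjacent oxygen and nitrogen and a tertiary butyl group is joined through a urea link to a seven-membered ring holding two nitrogens, and the second of these, N1, bears the carbonyl carbon C4, which leads through C3 to a saturated five-membered ring containing oxygen. Two saturated rings share a single carbon in `C1N(C)[C@]2(CC[CH2:8][N:10]([C:11](=[O:7])[c:9]3cc(cc[cH:13]3)Br)[CH2:12]2)CC1`, compound Q: one is a five-membered ring with a methylated nitrogen, and the other is a six-membered ring whose nitrogen N10 bears the carbonyl carbon C11, which leads through C9 to a benzene ring with bromine at the meta position.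

In each the step is a rotation about the carbon-nitrogen bond of a tertiary amide. The two drawings share one pattern at the moving part: a ring nitrogen carries a carbonyl group and is flanked by two ring methylene carbons, C2 and C5 in compound P, C8 and C12 in compound Q. They differ in the ring around that nitrogen, seven-membered against six-membered, and in the atom on the carbonyl carbon: C3 is a saturated ring carbon bearing the ring oxygen, whereas C9 belongs to the benzene ring. OrbMol v2 (a neural network potential) gave both energies and geometries. Each path runs from a first minimum through a transition state to a second minimum, with the carbonyl group turning about the axis on the way. Gas-phase electronic energy is meant, counted from the first minimum. The computation shows an 18.7 kcal/mol barrier for compound P. Each barrier comes from one starting conformer only. The second minimum of compound P sits 3.2 kcal/mol above the first. The end form then faces a barrier of 15.5 kcal/mol for the way back of compound P.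

The two ring methylene carbons on N1 serve as markers of the turn. In the form it leaves C2 of compound P stands on the side of O6, and in the form it reaches C5 does. At the saddle point both groups on N1 of compound P lean toward O6, one on each face of the carbonyl plane. Torsions taken from O6 put the turn into angles. The torsion O6-C4-N1-C5 of compound P reads 65° at the saddle, against about -170° in the form it leaves and about -5° in the form it reaches. At the saddle point the torsion angle O6-C4-N1-C2 of compound P comes to -64°; it is about -5° in the form it leaves and about -170° in the form it reaches. Bond lengths and the geometry at the nitrogen follow. C4-N1 of compound P moves from 1.36 Å through 1.44 Å in the transition structure to 1.37 Å. At the saddle point the total of the bond angles around N1 of compound P comes to about 335°; it is 358° in the form it leaves and 359° in the form it reaches. The carbonyl group and its outer bond complete the set. C4-O6 of compound P goes from 1.22 Å in the form it leaves to 1.20 Å in the transition state and to 1.22 Å in the form it reaches. C4-C3 of compound P is 1.53 Å in the form it leaves, 1.52 Å in the transition state and 1.54 Å in the form it reaches. Beyond the carbonyl, the group joined through C4-C3 of compound P turns as well.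

The second amide runs through the same sequence. Its turn meets a barrier of 11.8 kcal/mol for compound Q. The end minus the start of compound Q comes to 0.2 kcal/mol, and the two count as level. Here the markers are the two methylene carbons of the six-membered ring. In the form it leaves C8 of compound Q stands on the side of O7, and in the form it reaches C12 does. At the transition state C8 and C12 of compound Q straddle the carbonyl plane and lean toward O7. The torsion angle O7-C11-N10-C8 of compound Q moves from about 0° through 62° in the transition state to about 170°. The torsion O7-C11-N10-C12 of compound Q is about -160° in the form it leaves, -61° at the saddle and about -5° in the form it reaches. C11-N10 of compound Q goes from 1.36 Å in the form it leaves to 1.43 Å at the saddle and to 1.36 Å in the form it reaches. The sum of the three bond angles at N10 of compound Q is 356° in the form it leaves, about 330° at the transition state and 360° in the form it reaches. C11-O7 of compound Q goes from 1.22 Å in the form it leaves to 1.21 Å in the transition state and to 1.22 Å in the form it reaches. C11-C9 of compound Q moves from 1.50 Å through 1.49 Å at the saddle point to 1.50 Å. The benzene ring has an angle of its own to follow. A turn about C11-C9 of compound Q comes with the motion. At the saddle point the twist about C11-C9 (zero when flat) of compound Q comes to about 0°; it is about 55° in the form it leaves and about 50° in the form it reaches.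

Which of the two turns carries the higher barrier? Compound P has the higher barrier, 6.9 kcal/mol above that of compound Q. The bromine, the tertiary butyl group and the urea link all lie away from the moving part. The molecules differ in more than the groups beside the axis. Each carbonyl group has two faces toward which a ring carbon can pass. One saddle point was located in each molecule, and more may exist. The energies of both molecules share one origin. The potential was fitted to ωB97M-V with def2-TZVPD.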